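`N[CH2:8][CH:5](O)[OH:3].[H]/[N:7]=[CH:2]\C`

C8-C2 has to form and N7-H3 has to form, while C5-C8 and O3-H3 have to break. Look at what that does to the two starting molecules. The diol `N[CH2:8][CH:5](O)[OH:3]` has two hydroxyl groups on C5, and C8 next to it carries the amino group. The imine `[H]/[N:7]=[CH:2]\C` has a methyl group on C2. The aminomethyl group moves from C5 to C2, and H3 moves from O3 to N7. C5-O3 rises to a double bond, and the second hydroxyl group on C5 stays where it is, which leaves formic acid `O=CO`. C2-N7 drops to a single bond. The other product is the diamine `CC(N)CN`, whose two neighbouring carbons each carry a nitrogen.

At the saddle point the reacting atoms form a ring of six atoms: C8, C2, N7, H3, O3 and C5. This saddle point and the minima on both sides were optimised at B3LYP-D3(BJ)/def2-SVP, and every other level here is a single point on those geometries. What does it cost to reach that ring? And how far does the number differ from level to level?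

Barriers are counted from the separated molecules; unless something else is named they are given in electronic energy, in the gas phase, at B3LYP-D3(BJ)/def2-SVP. The starting figure is a barrier of 49.4 kcal/mol in electronic energy above the separated molecules at B3LYP-D3(BJ)/def2-SVP in the gas phase. Leave the dispersion term off and the figure is a barrier of 56.2 kcal/mol in electronic energy above the separated molecules at B3LYP/def2-SVP//B3LYP-D3(BJ)/def2-SVP in the gas phase. Next stands a barrier of 62.1 kcal/mol in electronic energy above the separated molecules at M06-2X/def2-TZVP//B3LYP-D3(BJ)/def2-SVP in the gas phase. The last single point brings a barrier of 62.7 kcal/mol in electronic energy above the separated molecules at ωB97M-V/def2-TZVP//B3LYP-D3(BJ)/def2-SVP in the gas phase.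

Now the balance between the two ends of the step, products set against starting materials. Again the starting figure is a -17.2 kcal/mol reaction energy in electronic energy between the separate, relaxed molecules of the two sides at B3LYP-D3(BJ)/def2-SVP in the gas phase. With the dispersion term left off, the calculation comes to a -16.6 kcal/mol reaction energy in electronic energy between the separate, relaxed molecules of the two sides at B3LYP/def2-SVP//B3LYP-D3(BJ)/def2-SVP in the gas phase. Next stands a -14.8 kcal/mol reaction energy in electronic energy between the separate, relaxed molecules of the two sides at M06-2X/def2-TZVP//B3LYP-D3(BJ)/def2-SVP in the gas phase. The last single point brings a -16.1 kcal/mol reaction energy in electronic energy between the separate, relaxed molecules of the two sides at ωB97M-V/def2-TZVP//B3LYP-D3(BJ)/def2-SVP in the gas phase.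

Back to the barrier, and to the size of each gap between levels. The dispersion term gets its own line. At B3LYP-D3(BJ)/def2-SVP, in electronic energy, the D3(BJ) dispersion term lowers the barrier, counted from the separated molecules, by 6.8 kcal/mol. Then come the two remaining levels, in the same order as before. Set against B3LYP-D3(BJ)/def2-SVP, M06-2X/def2-TZVP//B3LYP-D3(BJ)/def2-SVP raises the barrier, counted from the separated molecules, by 12.7 kcal/mol, both in electronic energy in the gas phase. For the final level the account runs the same way: set against B3LYP-D3(BJ)/def2-SVP, ωB97M-V/def2-TZVP//B3LYP-D3(BJ)/def2-SVP raises the barrier, counted from the separated molecules, by 13.3 kcal/mol, both in electronic energy in the gas phase.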